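On the board we have `[H]/N=C1\C[N:10]=[CH:4]N1>>[H]/N=C1\C[NH+:10]=[C-:4]N1`, the first reaction, and `[H]/[N:5]=[C:3](/CO)[C:8](C)(O)[NH:7]C>>C[NH:7][C:3]1(CO)[NH:5][C:8]1(C)O`, the second reaction. How close do the barriers of this hydrogen shift from carbon to nitrogen inside a five-membered ring and of this amine migration that ends in a three-membered ring lie, in electronic energy and in free energy alike?

We start with the first reaction and walk round its ring. The reactant is a five-membered ring of three carbons and two nitrogens. One ring carbon bears an exocyclic carbon-nitrogen double bond, and the nitrogen at the outer end of that bond carries a hydrogen. Going round from that carbon in one direction, we meet a methylene group, then N10, then C4, then a ring nitrogen with its own hydrogen, and that nitrogen is bonded back to the carbon we started from. N10 and C4 are joined by a double bond in the drawing, and C4 carries H4. In this ring, hydrogens sit on the outer nitrogen, the methylene carbon, C4 and the ring nitrogen beside C4.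

H4 is the atom that moves. N10-H4 forms and C4-H4 breaks, in the same step. At the transition state the reacting atoms form a ring of three atoms. The product keeps the five-membered ring with the same atoms in it. N10 now bears the former H4 and a formal positive charge, and C4 bears a formal negative charge and no hydrogen. The drawing still has a double bond between N10 and C4, and the exocyclic group, the methylene group and the other ring nitrogen stand where they stood. What is there at the end that was absent at the start is a pair of formal charges on neighbouring ring atoms.

Now the second reaction, which opens with no ring at all. Its reactant is an open chain built around two neighbouring carbons, C3 and C8. C3 carries a double bond to N5, which bears a hydrogen, and it also carries a hydroxymethyl group. C8 is bonded to C3, to a methyl group, to a hydroxyl group and to N7. N7 bears a hydrogen and a methyl group, which makes it a methylamino nitrogen. Hydrogens here sit on the two methyl groups, the hydroxymethyl group, the hydroxyl group, N5 and N7.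

Two bonds form and one breaks. N7-C3 forms and C8-N5 forms, while C8-N7 breaks. C3-N5 drops to a single bond. At the transition state the reacting atoms form a ring of four atoms. In the product, C3, N5 and C8 make up a three-membered ring. The methylamino group now stands on C3 beside the hydroxymethyl group, and C8 keeps its methyl and hydroxyl groups. Every hydrogen in this drawing stays on the atom that bore it at the start.

Now we set the two drawings next to each other. Both reactants hold a carbon-nitrogen double bond with a hydrogen on the nitrogen, and both carry nitrogens in more than one place. The first reaction has its ring from the start and ends with the same ring, while the second reaction builds a ring that was absent. Oxygen appears in the second reaction alone, and so do methyl groups. Formal charges appear in the product of the first reaction, and the product of the second reaction is drawn with none.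

Side by side on the board, in the first reaction a hydrogen is among the atoms whose bonds form or break, in the second reaction none is; both start from one molecule and end as one; the two are paired because their electronic barriers lie within 5.0 kcal/mol, their heavy atoms within three, they share no molecule and are not of one class.

Each barrier is counted from the minimum at the reactant end of the path; all stand at ωB97M-V/def2-TZVP on geometries from B3LYP-D3(BJ)/def2-SVP in the gas phase. Temperature 298.15 K; zero-point and thermal terms from a frequency calculation at B3LYP-D3(BJ)/def2-SVP.

For the first reaction, in kcal/mol: 68.5 in electronic energy, 65.0 with zero-point energy, 64.9 as an enthalpy, 65.0 as a free energy (harmonic, 1 atm), 65.0 as a free energy (low modes after Grimme, 1 M).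

For the second reaction, in kcal/mol: 67.8 in electronic energy, 65.8 with zero-point energy, 65.5 as an enthalpy, 66.2 as a free energy (harmonic, 1 atm), 66.0 as a free energy (low modes after Grimme, 1 M).

From 1 atm to 1 M neither free-energy barrier moves: in each reaction one species becomes one saddle point. The low modes' treatment after Grimme moves the first reaction's barrier by 0.0 and the second's by -0.2 kcal/mol in the last step, apart from the standard state.

In electronic energy and in free energy (low modes after Grimme, 1 M) alike the two barriers lie within 1.0 kcal/mol of each other. Zero-point energy changes the first reaction's barrier less the second's by -1.5, the step to enthalpy by +0.2, the step to free energy by -0.6 and the last step by +0.2 kcal/mol: -1.7 kcal/mol in all, from +0.7 kcal/mol in electronic energy to -1.0 kcal/mol in free energy (low modes after Grimme, 1 M); a plus raises the first reaction's barrier against the second's. The largest of the four parts is that of zero-point energy; in 74 of every 100 pairs of this kind (a hydrogen at the changing bonds in one reaction alone; both from one molecule to one) chosen as this one is, computed alike, in which one step leads at all, the same step leads. Zero-point energy shifts the first reaction's barrier by -3.5 and the second reaction's by -2.0 kcal/mol; the lower of the two steps is the first reaction's.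

C4-H4 sits on the ring carbon that stands between N10 and the other ring nitrogen. As drawn, the first reaction starts with five bonds to hydrogen, the second with twelve. The first reaction has five modes above 2,500 cm-1 in the reactant and four at the saddle point; the second has twelve and twelve; in both the first count equals the number of bonds to hydrogen atoms; C4-H4, the one bond to hydrogen that breaks in the first reaction, stands beside one such mode that is missing at its saddle point; the second reaction has no bond to hydrogen that breaks and keeps every such mode. The first reaction's zero-point step has -4.5 from the modes above 2,500 cm-1 and +1.0 kcal/mol from all other modes together, the second's -0.9 and -1.1 kcal/mol: the part of the modes above 2,500 cm-1 is the lower in the first reaction. In this pair, as in 79 of 100 of its kind, the lower zero-point step is that of the reaction with a hydrogen among the atoms whose bonds form or break; here every pair of the kind is counted, whichever step leads, and only the two zero-point steps are compared. Stretches of bonds to hydrogen make up the modes above 2,500 cm-1; the first reaction's saddle point has one such stretch fewer than the reactant, that of the bond to hydrogen that breaks, and that stretch's zero-point energy comes off the barrier; the modes above 2,500 cm-1 put 3.6 kcal/mol between the two zero-point steps, and all other modes together close 2.1 kcal/mol of that gap again.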